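Exam question: how high is the barrier of the cycloaddition `Fc1cccc([C:2]#[N+:1][O-:7])c1.C/[CH:5]=[CH:6]/C=O>>C[C@H:5]1[O:7][N:1]=[C:2](c2cccc(F)c2)[C@@H:6]1C=O`, and how far does that barrier differ from one setting of the calculation to the next?

Two bonds have to be made, C2-C6 and O7-C5, and no bond has to break outright. C6-C5 drops to a single bond, and C2-N1 drops to a double bond. O7-N1 is drawn as a single bond on both sides of the arrow.

One partner is a nitrile oxide. It offers a chain of three atoms, C2, N1 and O7, drawn with a triple bond between C2 and N1, a formal positive charge on N1 and a formal negative charge on O7. C2 carries an aryl ring, a benzene ring with fluorine meta to C2. The other partner is an unsaturated aldehyde with four carbons: C5 and C6 are joined by the double bond, C5 carries the methyl group and C6 carries the formyl group.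

Each end of the three-atom chain takes one alkene carbon: C2 pairs with C6, and O7 pairs with C5. The carbon with the formyl group thus ends up bonded to the carbon with the aryl ring, and the carbon with the methyl group ends up bonded to oxygen. The product is a five-membered ring, running C5, O7, N1, C2, C6 and back to C5. In that ring N1 and C2 are joined by a double bond, and O7 is bonded to both N1 and C5. The formal charges of the nitrile oxide are gone in the drawn product.

Both new bonds belong to this one step. At its saddle point the reacting atoms form a ring of five atoms, and the aldehyde's carbonyl group is s-trans to the reacting C6-C5 double bond. What does it cost to reach that saddle point?

No structure was relaxed in a solvent: each number there rests on single points at the gas-phase geometries and is set against the gas phase; energies are electronic, at B3LYP-D3(BJ)/def2-SVP, the barrier counted from the complex of the two partners; 0.5 kcal/mol or less counts as about the same. The calculation gives the step a barrier of 15.4 kcal/mol in the gas phase. In the conductor-like model acetonitrile raises the barrier by 0.3 kcal/mol and toluene raises it by 0.2 kcal/mol: both count as about the same as in the gas phase. In SMD acetonitrile raises the barrier by 0.3 kcal/mol and toluene raises it by 0.5 kcal/mol: both count as about the same as in the gas phase. The conductor-like model and SMD lie within 0.5 kcal/mol of each other in the barrier, for each solvent. Charges are IAO charges. The labelled atoms are C2, N1 and O7 of the nitrile oxide and C5 and C6 of the aldehyde, and at them C2-C6 and O7-C5 form, C6-C5 drops to a single bond and C2-N1 drops to a double bond. The labelled atoms bear 0.11 e less charge, whatever its sign, at the transition state than at the reactant end of the path. In every 100 steps computed alike whose labelled atoms bear over 0.10 e less charge, signs aside, at the transition state, acetonitrile in the conductor-like model lowers the barrier in 31, raises it in 33 and leaves it about the same in 36: this step belongs to the 36 with about the same barrier; in SMD acetonitrile leaves this step's barrier about the same.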